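`CC[C:8](=[O:1])[C@@:6]([O-:5])([OH:9])[CH2:7]C`

Take the bonds that have to change, class: C7-C8 forms and C6-C7 breaks, in `CC[C:8](=[O:1])[C@@:6]([O-:5])([OH:9])[CH2:7]C>>CC[C@@:8]([O-:1])([C:6](=[O:5])[OH:9])[CH2:7]C`. As drawn, from left to right, this step is a 1,2-shift of a carbon group in the hydroxide adduct of an aliphatic 1,2-diketone, the migration step of the benzilic acid rearrangement.

Now read the drawing with me. C6 carries O5, the hydroxyl oxygen O9 and C7, the methylene end of an ethyl group. C8 is the ketone carbon, double-bonded to O1. C6 and C8 stay joined, and the ethyl group travels from one to the other. What happens to the oxygens? C8-O1 drops to a single bond and O5-C6 rises to a double bond, in the same step. The negative charge sits on O5 in the reactant and on O1 in the product.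

So what is open? How high is the barrier? From which point do you count it? Does the number change with the method, or with the medium around the anion? And where does the step end up?

You need a convention before any energy: the level is ωB97M-V/def2-TZVP//B3LYP-D3(BJ)/ma-def2-SVP (with p functions on hydrogen) in a conductor-like polarizable continuum model of water and the energies are given in electronic energy, unless something else is named; a barrier is counted from the reactant at its lowest located minimum; the geometries were optimised in that medium too. The calculation places the saddle point at a 23.7 kcal/mol barrier in electronic energy above the reactant at its lowest located minimum at ωB97M-V/def2-TZVP//B3LYP-D3(BJ)/ma-def2-SVP (with p functions on hydrogen) in a conductor-like polarizable continuum model of water.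

Now ask where the count starts. You have just stood on the reactant at its lowest located minimum. The path traced down from the saddle point ends in a minimum of its own, and that gives you a second starting point. From there, the same saddle point carries a 22.4 kcal/mol barrier in electronic energy above the minimum at the reactant end of the path at ωB97M-V/def2-TZVP//B3LYP-D3(BJ)/ma-def2-SVP (with p functions on hydrogen) in a conductor-like polarizable continuum model of water.

Next, keep the structures and swap the method. What does each method give? With the saddle point and the minima on both sides kept as optimised at B3LYP-D3(BJ)/ma-def2-SVP (with p functions on hydrogen), the barrier in electronic energy above the reactant at its lowest located minimum in a conductor-like polarizable continuum model of water comes to 20.4 kcal/mol at B3LYP-D3(BJ)/ma-def2-SVP (with p functions on hydrogen), 19.9 kcal/mol at PBE0-D3(BJ)/def2-TZVP, 22.9 kcal/mol at ωB97X-D/def2-TZVP and 23.7 kcal/mol at ωB97M-V/def2-TZVP.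

And the medium? Let us take the three in turn, beginning with one. Going from the gas phase to a conductor-like polarizable continuum model of dichloromethane at B3LYP-D3(BJ)/ma-def2-SVP (with p functions on hydrogen), both on the geometries optimised in a conductor-like polarizable continuum model of water, in electronic energy, moves the barrier, counted from the reactant at its lowest located minimum, by 0.5 kcal/mol, which counts as about the same. Try a second one now. Going from the gas phase to a conductor-like polarizable continuum model of acetonitrile at B3LYP-D3(BJ)/ma-def2-SVP (with p functions on hydrogen), both on the geometries optimised in a conductor-like polarizable continuum model of water, in electronic energy, moves the barrier, counted from the reactant at its lowest located minimum, by 0.7 kcal/mol, which counts as about the same. One more remains for you. Going from the gas phase to a conductor-like polarizable continuum model of water at B3LYP-D3(BJ)/ma-def2-SVP (with p functions on hydrogen), both on the geometries optimised in a conductor-like polarizable continuum model of water, in electronic energy, moves the barrier, counted from the reactant at its lowest located minimum, by 0.8 kcal/mol, which counts as about the same.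

Where does the step lead?

The step has a reaction energy of -6.5 kcal/mol in electronic energy between the minima at the two ends of the path at ωB97M-V/def2-TZVP//B3LYP-D3(BJ)/ma-def2-SVP (with p functions on hydrogen) in a conductor-like polarizable continuum model of water. The path shows a reaction energy of -5.1 kcal/mol in electronic energy between the minima at the two ends of the path at B3LYP-D3(BJ)/ma-def2-SVP (with p functions on hydrogen) in a conductor-like polarizable continuum model of water.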